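In the diene `[CH2:6]=[CH:8][C:7](=[CH2:3])C(F)(F)F` the trifluoromethyl group sits on C7, an inner carbon of the four-carbon chain, flanked by the methylene end C3 on one side and by C8 on the other; C8 in turn carries the second methylene end, C6. In the partner `C/[CH:9]=[CH:2]/[N+](=O)[O-]` the nitro group stands on C2 and a methyl group on C9, on opposite sides of the double bond. The labelled equation is `FC(F)(F)[C:7]([CH:8]=[CH2:6])=[CH2:3].C/[CH:9]=[CH:2]/[N+](=O)[O-]>>C[C@H:9]1[CH2:3][C:7](C(F)(F)F)=[CH:8][CH2:6][C@@H:2]1[N+](=O)[O-]`.

Read from these structures, two bonds form: C6-C2 closes between the methylene end remote from the trifluoromethyl group and the nitro-bearing carbon, and C3-C9 closes between the other methylene end and the methyl-bearing carbon. C6-C8, C7-C3 and C2-C9 each drop to a single bond, while C8-C7 rises to a double bond. The product `C[C@H]1CC(C(F)(F)F)=CC[C@@H]1[N+](=O)[O-]` is a cyclohexene in which the methyl and nitro groups occupy neighbouring ring carbons. At the saddle point the reacting atoms form a ring of six atoms, and the arrangement located is the endo one.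

The structures say which bonds change; they are silent on the height of the climb. How high is the barrier at the level at which the geometries were optimised, and what do other levels return on those same geometries? On conventions, what follows is electronic energy at B3LYP-D3(BJ)/def2-SVP in the gas phase wherever nothing else is named, with each barrier counted from the separated molecules.

For this cycloaddition the optimisation level yields a 9.9 kcal/mol barrier in electronic energy above the separated molecules at B3LYP-D3(BJ)/def2-SVP in the gas phase. The accompanying energy balance is a reaction energy in electronic energy between the separate, relaxed molecules of the two sides at B3LYP-D3(BJ)/def2-SVP in the gas phase that comes to -50.9 kcal/mol.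

Two single-point levels are available. One of them returns a 17.0 kcal/mol barrier in electronic energy above the separated molecules at ωB97M-V/def2-TZVP//B3LYP-D3(BJ)/def2-SVP in the gas phase; stated as a difference, going from B3LYP-D3(BJ)/def2-SVP to ωB97M-V/def2-TZVP//B3LYP-D3(BJ)/def2-SVP, in electronic energy in the gas phase, raises the barrier, counted from the separated molecules, by 7.0 kcal/mol. For the balance between the two sides the same level has a reaction energy in electronic energy between the separate, relaxed molecules of the two sides at ωB97M-V/def2-TZVP//B3LYP-D3(BJ)/def2-SVP in the gas phase that comes to -51.8 kcal/mol.

The remaining level assigns the endo saddle point an 18.3 kcal/mol barrier in electronic energy above the separated molecules at ωB97X-D/def2-TZVP//B3LYP-D3(BJ)/def2-SVP in the gas phase. Its energy balance is a reaction energy in electronic energy between the separate, relaxed molecules of the two sides at ωB97X-D/def2-TZVP//B3LYP-D3(BJ)/def2-SVP in the gas phase that comes to -51.3 kcal/mol. Against the level of the geometries, going from B3LYP-D3(BJ)/def2-SVP to ωB97X-D/def2-TZVP//B3LYP-D3(BJ)/def2-SVP, in electronic energy in the gas phase, raises the barrier, counted from the separated molecules, by 8.4 kcal/mol.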